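`CC(C)(C)OC(=O)[CH:4]=[N+:2]=[N-:1].CS[CH:5]=[CH2:7]`

Five atoms carry the whole change: N1, N2 and C4 of the diazo compound `CC(C)(C)OC(=O)[CH:4]=[N+:2]=[N-:1]` and C5 and C7 of the alkene `CS[CH:5]=[CH2:7]`. At the saddle point these reacting atoms form a ring of five, with the ester carbonyl group s-trans to the reacting C4-N2 double bond. In the diazo compound C4 bears the tert-butyl ester group and is doubly bonded to N2, which carries the formal positive charge; N1 is the terminal nitrogen with the formal negative charge. In the alkene C5 bears the methylthio group and C7 is the methylene end. C4-C5 forms and N1-C7 forms, two new bonds in the same step. C4-N2 drops to a single bond, and C5-C7 drops to a single bond. The product `CS[C@H:5]1[C@@H:4](C(=O)OC(C)(C)C)[N:2]=[N:1][CH2:7]1` is a ring in which the ester group and the methylthio group stand on neighbouring carbon atoms, while the methylene carbon is attached to nitrogen. Both formal charges are gone.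

The saddle point and the minima on both sides were optimised at B3LYP-D3(BJ)/def2-SVP; every other level enters as a single point on those geometries. How high is the barrier at the geometry's own level? What does each of the other levels give for this same step? What energy does ring closure set free at each of them?

As to the convention, what follows is electronic energy at B3LYP-D3(BJ)/def2-SVP in the gas phase wherever nothing else is named, with each barrier counted from the separated molecules. For the approach of the two molecules, the barrier in electronic energy above the separated molecules in the gas phase, always with the saddle point and the minima on both sides as optimised at B3LYP-D3(BJ)/def2-SVP, comes to 13.7 kcal/mol at B3LYP-D3(BJ)/def2-SVP, 18.4 kcal/mol at M06-2X/6-311+G(d,p), 16.6 kcal/mol at M06-2X/6-31G(d), 19.5 kcal/mol at ωB97M-V/def2-TZVP and 18.0 kcal/mol at ωB97X-D/def2-SVP.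

The reaction energies come next. The geometry's own level yields a reaction energy in electronic energy between the separate, relaxed molecules of the two sides at B3LYP-D3(BJ)/def2-SVP in the gas phase that comes to -27.7 kcal/mol. The single points begin with a reaction energy in electronic energy between the separate, relaxed molecules of the two sides at M06-2X/6-31G(d)//B3LYP-D3(BJ)/def2-SVP in the gas phase that comes to -36.1 kcal/mol. With the other basis set of that pair, the closure has a reaction energy in electronic energy between the separate, relaxed molecules of the two sides at M06-2X/6-311+G(d,p)//B3LYP-D3(BJ)/def2-SVP in the gas phase that comes to -31.9 kcal/mol. Then comes a reaction energy in electronic energy between the separate, relaxed molecules of the two sides at ωB97X-D/def2-SVP//B3LYP-D3(BJ)/def2-SVP in the gas phase that comes to -34.2 kcal/mol. The remaining single point has a reaction energy in electronic energy between the separate, relaxed molecules of the two sides at ωB97M-V/def2-TZVP//B3LYP-D3(BJ)/def2-SVP in the gas phase that comes to -32.5 kcal/mol.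

The shifts against the geometry's own level are taken in the same order. In electronic energy in the gas phase, the change from B3LYP-D3(BJ)/def2-SVP to M06-2X/6-31G(d)//B3LYP-D3(BJ)/def2-SVP raises the barrier, counted from the separated molecules, by 2.9 kcal/mol. In electronic energy in the gas phase, the change from B3LYP-D3(BJ)/def2-SVP to M06-2X/6-311+G(d,p)//B3LYP-D3(BJ)/def2-SVP raises the barrier, counted from the separated molecules, by 4.7 kcal/mol. In electronic energy in the gas phase, the change from B3LYP-D3(BJ)/def2-SVP to ωB97X-D/def2-SVP//B3LYP-D3(BJ)/def2-SVP raises the barrier, counted from the separated molecules, by 4.2 kcal/mol. In electronic energy in the gas phase, the change from B3LYP-D3(BJ)/def2-SVP to ωB97M-V/def2-TZVP//B3LYP-D3(BJ)/def2-SVP raises the barrier, counted from the separated molecules, by 5.8 kcal/mol.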